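`[CH:5]#[N+:2][O-:6].CC(=O)O[C:4]1=[CH:8]CCCC1`

Start with the ring of five atoms in which everything happens: C5, N2 and O6 from one partner, C4 and C8 from the other. The three-atom partner is `[CH:5]#[N+:2][O-:6]`, with C5 bonded to N2 and N2 bonded to O6; as drawn, N2 carries the positive formal charge and O6 the negative one. The other partner is `CC(=O)O[C:4]1=[CH:8]CCCC1`, a six-membered carbon ring whose double bond joins C4 and C8. C4 bears the acetoxy group through an oxygen atom, and C8 bears a hydrogen. The product is `CC(=O)O[C@@:4]12CCCC[C@@H:8]1[CH:5]=[N:2][O:6]2`. Reading it against the reactants shows what has to change. C5-C8 forms. O6-C4 forms. The triple bond C5-N2 is drawn as a double bond in the product, and C8-C4 drops to a single bond.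

That much the drawings give, and a sceptic stops there. What do they leave open? Where on the way from reactants to product does the energy reach its top, and how high is that top? How do the two ends of the three-atom partner stand to C8 and C4 at that place? Do the two new bonds change together or one after the other? Does the path have any stop on the way?

Before a number can mean anything, its terms have to be fixed. For what comes below, energies are given in electronic energy at B3LYP-D3(BJ)/def2-SVP in the gas phase, unless something else is named, and a barrier is counted from the complex of the two partners. To say how much of a bond exists, a scale is needed as well: bond orders are Wiberg bond orders in the IAO basis.

Take the location of the top. In the calculation, the transition state comes at 25% of the stretch of the path in which the bonds change. What has to be known there is the pair of distances across the gap between the partners, carbon to carbon at one end and oxygen to carbon at the other, along with the bond order of each contact. The computed path supplies them: at 25% of the stretch of the path in which the bonds change the electronic energy at B3LYP-D3(BJ)/def2-SVP in the gas phase is 17.8 kcal/mol above the complex of the two partners, with C5-C8 at 2.15 Å (bond order 0.33), O6-C4 at 2.43 Å (0.18).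

How high is the climb, then, stated as a barrier? The geometry's own level yields a barrier of 17.8 kcal/mol in electronic energy above the complex of the two partners at B3LYP-D3(BJ)/def2-SVP in the gas phase. One method alone is thin ground for a careful reader, and a second energy on the same geometry comes out as a barrier of 20.9 kcal/mol in electronic energy above the complex of the two partners at ωB97M-V/def2-TZVP//B3LYP-D3(BJ)/def2-SVP in the gas phase.

Next, the matter of a stop on the way. On this, the path has a single stage.

The sequence of the two new bonds is a question about the whole path, and a single point does not speak for it. What is needed is a mark on each bond's own course. For the carbon-carbon contact, C5-C8 reaches half of its change at 35% of the stretch of the path in which the bonds change. For the oxygen-carbon contact, O6-C4 reaches half of its change at 59% of that stretch. As for the sequence, along the path O6-C4 lags behind C5-C8.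

What remains to look at is the product end, where the five-membered ring is closed and both contacts have bond lengths to be read: at 99% of the stretch of the path in which the bonds change the electronic energy at B3LYP-D3(BJ)/def2-SVP in the gas phase is 31.8 kcal/mol below the complex of the two partners, with C5-C8 at 1.51 Å (bond order 0.99), O6-C4 at 1.55 Å (0.86).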